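`CC(C)/[CH:7]=[S+:1]/[O-:3].FC(F)(F)[CH:8]=[CH2:4]>>CC(C)[C@@H:7]1[S:1][O:3][CH2:4][C@H:8]1C(F)(F)F`

`CC(C)/[CH:7]=[S+:1]/[O-:3].C[CH:8]=[CH2:4]>>CC(C)[C@H:7]1[S:1][O:3][CH2:4][C@@H:8]1C`

Read from left to right, both reactions drawn here are of one class: each is a 1,3-dipolar cycloaddition of a sulfine (a thiocarbonyl oxide) to an alkene.

The single change between the two structures lies at C8 of the alkene, which carries a trifluoromethyl group in the trifluoromethyl member and a methyl group in the methyl member. The alkene is trifluoropropene in the trifluoromethyl member and propene in the methyl member, with C8 as its substituted carbon and C4 as its methylene end. The sulfine is the same in both: C7 bears an isopropyl group and one hydrogen and is double-bonded to S1, which carries the positive formal charge, while O3, bonded to S1, carries the negative one. In both members two bonds form, C7-C8 and O3-C4, so that each end of the dipole is joined to one alkene carbon. C7-S1 drops to a single bond, C8-C4 drops to a single bond, and no bond is drawn as broken. The varied group thus stands directly on a reacting atom, C8, the partner of C7 in a new bond. Each product is a neutral oxathiolane, a saturated ring of five atoms running S1, O3, C4, C8, C7, with the isopropyl group on C7.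

At 1.0 kcal/mol or less a gap counts as too close to call; one set of geometries, from B3LYP-D3(BJ)/def2-SVP, serves both levels; the kind of energy and the medium stay the same throughout: electronic energy, in the gas phase; the zero of both barriers is the separated molecules.

At B3LYP/def2-SVP one finds a barrier of 15.7 kcal/mol for the trifluoromethyl member and of 20.3 kcal/mol for the methyl member; between the two lies a gap of 4.6 kcal/mol, the trifluoromethyl member being the lower.

The barriers at B3LYP-D3(BJ)/def2-SVP are 6.9 kcal/mol for the trifluoromethyl member and 11.6 kcal/mol for the methyl member, a gap of 4.7 kcal/mol with the trifluoromethyl member as the lower.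

From B3LYP/def2-SVP to B3LYP-D3(BJ)/def2-SVP the trifluoromethyl member's barrier moves by -8.8 kcal/mol and the methyl member's by -8.7 kcal/mol: the gap (the methyl member's barrier less the trifluoromethyl member's) goes from +4.6 kcal/mol to +4.7 kcal/mol and so moves by 0.1 kcal/mol.

Over 436 counted pairs, made of 356 reactions of this class, by size, the median move is 10.2 kcal/mol for a barrier and 0.6 kcal/mol for a gap, and eight gaps of ten move by 1.1 kcal/mol or less; 280 of the pairs have a gap that is called at B3LYP/def2-SVP: at B3LYP-D3(BJ)/def2-SVP the order is kept in 250 of these, turned round in none and too close to call in 30; the count holds this pair too.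

For a further pair of this class, carry the gap over from B3LYP/def2-SVP to B3LYP-D3(BJ)/def2-SVP unchanged and allow 1.1 kcal/mol, which covers eight cases of ten; against a gap's 0.6 kcal/mol, a barrier's own median move is 10.2 kcal/mol: twice as much or more; none of these numbers says how accurate either level is.

The gap of this pair moves by 0.1 kcal/mol, which lies within the 1.1 kcal/mol of eight in ten; the order of the two holds, with the trifluoromethyl member the lower at B3LYP/def2-SVP as at B3LYP-D3(BJ)/def2-SVP.

How often such an estimate holds was counted on some computed cases of the class; for further cases it may hold less often.

A basis as small as def2-SVP describes oxidised sulfur poorly. B3LYP-D3(BJ)/def2-SVP puts the barriers too low: on the same geometries ωB97M-V/def2-TZVP gives 19.0 kcal/mol for the trifluoromethyl member and 22.5 kcal/mol for the methyl member.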